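`O=[S:2]1(=O)[CH2:3][C:4](Br)=[C:1](C(F)(F)F)[CH2:5]1`

Student: What happens to this brominated ring when it gives up sulfur dioxide, and how high is the barrier?

Tutor: Start with the groups that sit on the ring in the drawing: a bromine on C4 and a trifluoromethyl group on C1, in `O=[S:2]1(=O)[CH2:3][C:4](Br)=[C:1](C(F)(F)F)[CH2:5]1>>O=[S:2]=O.FC(F)(F)[C:1]([C:4](Br)=[CH2:3])=[CH2:5]`. As drawn, from left to right, this step is a cheletropic loss of sulfur dioxide from a 3-sulfolene to a diene.

Now read the reactant `O=[S:2]1(=O)[CH2:3][C:4](Br)=[C:1](C(F)(F)F)[CH2:5]1` slowly, one atom at a time. It is a five-membered ring of one sulfur and four carbons. S2 carries two oxygens, each doubly bonded to it. On either side of S2 stands a methylene carbon, C3 on one side and C5 on the other, each with two hydrogens. C3 is joined to C4, the carbon with the bromine, and C5 is joined to C1, the carbon with the trifluoromethyl group. Between C4 and C1 lies the one carbon-carbon double bond of the ring. Each of these two carbons carries one group and no hydrogen, and each has a methylene carbon as its neighbour in the ring.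

Which bonds change? Two bonds break, C3-S2 and C5-S2, and these are the two bonds that hold the sulfur in the ring. No new sigma bond forms anywhere in this step. The remaining changes lie among the carbons. C3-C4 rises to a double bond. C1-C5 rises to a double bond. C4-C1 drops to a single bond.

The sulfur keeps both its oxygens and is lost as sulfur dioxide, `O=S=O`. The ring is gone, and the carbons remain as the open-chain diene `[CH2:3]=[C:4](Br)[C:1](=[CH2:5])C(F)(F)F`, where C3 and C5 are now methylene ends of two double bonds, and the bromine and the trifluoromethyl group stay on C4 and C1.

Counted from the reactant at its lowest located minimum; in this class one molecule passes through the saddle point; all at B3LYP-D3(BJ)/def2-SVP, geometries and harmonic frequencies too, as an ideal gas at 298.15 K and 1 atm. A Gibbs free energy of activation adds to the electronic barrier the changes in zero-point energy, thermal enthalpy and, times minus the temperature, entropy. 21.0 kcal/mol in electronic energy, 18.9 kcal/mol in free energy: a correction of -2.1 kcal/mol. One molecule keeps its translation and nearly all its rotation: the entropy term alone comes to -0.3 kcal/mol. 488 reactions of the class are counted: their median correction is -2.6 kcal/mol, and four of five run from -3.3 kcal/mol to -1.8 kcal/mol; here it lies inside that range. A margin of 0.8 kcal/mol around the electronic barrier less 2.6 kcal/mol took in at least four in five of these reactions: keep it for a further reaction. For this reaction the median correction gives 18.4 kcal/mol, the computed barrier 18.9 kcal/mol: a gap of 0.5 kcal/mol, inside the margin. With the geometries unchanged, a better level, ωB97M-V/def2-TZVP, gives this step an electronic barrier of 34.6 kcal/mol.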